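The ring of atoms in which the bonds change, four of them at the saddle point, belongs to the reaction `C[C@@:8](O)([O:9]O)[CH:3](O)[OH:5]>>C[C:8](O)([OH:5])[C@H:3](O)[O:9]O`. Sorted by what happens to the bonds, this step stands with steps that start from one molecule, from two public data sets, recomputed at one level, in which likewise two carbon-oxygen bonds form and two carbon-oxygen bonds break. The sorting looks at the changing bonds and at which of them share an atom, at nothing beyond in the molecule; the members hold up to 9 non-hydrogen atoms. The reactant `C[C@@:8](O)([O:9]O)[CH:3](O)[OH:5]` is a chain of three carbons, and every bond drawn in it is a single bond. C8, the central carbon, bears the methyl group, a hydroxyl group and a hydroperoxy group attached through O9, whose outer oxygen carries a hydrogen. C3, the end carbon of the chain, is bonded directly to C8 and bears one hydrogen and two hydroxyl groups, one of which has O5 as its oxygen. O9 and O5 therefore stand on neighbouring carbons. As drawn, C8 is a stereocentre with four different substituents, whereas C3, with its two hydroxyl groups, is none. The two oxygens exchange carbons: C8-O9 breaks and C3-O5 breaks, while C8-O5 forms and C3-O9 forms. In the product `C[C:8](O)([OH:5])[C@H:3](O)[O:9]O`, C3 now bears the hydroperoxy group through O9 and is the stereocentre, and C8 now bears O5 as its second hydroxyl group and is no longer a stereocentre. In this class one molecule passes through the saddle point; its barriers here are measured from the minimum at the reactant end of the path, at B3LYP-D3(BJ)/def2-SVP, gas phase, on that level's own geometries and harmonic frequencies. To the electronic barrier is added the change in zero-point energy, the energy that a molecule's vibrations keep even at absolute zero. This step's barrier goes from 69.2 kcal/mol in electronic energy to 65.6 kcal/mol with zero-point energy: by -3.6 kcal/mol. -3.4 kcal/mol is the median correction over 127 of the class's steps, and -4.2 kcal/mol to -2.8 kcal/mol holds four in five of them; the step told here lies inside that range. To estimate a further step of this class, take 3.4 kcal/mol off its electronic barrier and expect to be within 0.8 kcal/mol, as for at least four in five counted steps. Here: 65.8 kcal/mol with the median correction, 65.6 kcal/mol by the calculation: 0.2 kcal/mol apart, inside the margin.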